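`CN(C)[C:8]([O:7][C@H:2](CC#N)[CH:5]=[CH2:4])=[CH2:9]`

The ring in which the bonds change holds six atoms, C9, C8, O7, C2, C5 and C4, in the reaction `CN(C)[C:8]([O:7][C@H:2](CC#N)[CH:5]=[CH2:4])=[CH2:9]>>CN(C)[C:8](=[O:7])[CH2:9][CH2:4]/[CH:5]=[CH:2]/CC#N`. In the reactant these atoms form one open chain with a methylene end at each terminus, C9 and C4. The reactant is an ether. Its oxygen O7 joins two carbons: C8, which bears a dimethylamino group and a double bond to C9, and C2, a stereogenic carbon with one hydrogen, a cyanomethyl group and a bond to C5. C5 in turn carries one hydrogen and the double bond to C4. The two methylene ends meet: C9-C4 forms, and in the same step O7-C2 breaks. C8-O7 rises to a double bond and C2-C5 rises to a double bond, while C9-C8 drops to a single bond and C5-C4 drops to a single bond. The product is an open-chain amide with no stereogenic carbon: O7 is now the carbonyl oxygen on C8, C9 and C4 are adjacent methylene carbons, and the new alkene at C2 and C5 is drawn trans. Of this reaction's class 41 reactions are computed by us and summarised on a card (the numbers of one class's reactions, counted together); each is, as drawn, a Claisen-type [3,3]-sigmatropic rearrangement of an allyl vinyl or allyl aryl ether, sulfide or amine; these reactions all start from an allyl vinyl ether with a group on its oxygen-bearing allyl carbon and a methoxy or dimethylamino group on its oxygen-bearing vinyl carbon; the card takes, of each reaction, the path that passes through a chair-shaped saddle point and forms the new stereogenic double bond in the (E) form. Electronic energies throughout, at ωB97M-V/def2-TZVP//B3LYP-D3(BJ)/def2-SVP in the gas phase; barriers are measured from the minimum at the reactant end of the path. The barriers on the card centre on a median of 20.5 kcal/mol and, for eight of ten, stay between 18.9 kcal/mol and 23.7 kcal/mol. The card's test on itself: each member is left out in turn and given the median of the others; the mean absolute error is 1.6 kcal/mol, and 68% of the estimates lie within two kcal/mol. The card's estimate for this reaction, made without it, comes to 20.5 kcal/mol. Calculated, this reaction's barrier is 23.8 kcal/mol. Of the card's barriers eight in ten fill a range, and this one lies at its upper edge, within 0.1 kcal/mol of that end. By 3.3 kcal/mol the estimate is too low: a miss larger than the card's mean error, 1.6 kcal/mol. At the saddle point, the card has C9-C4 between 2.41 Å and 2.64 Å in eight of ten reactions and estimates 2.53 Å; calculated: 2.39 Å; the card has O7-C2 between 1.83 Å and 1.89 Å in eight of ten reactions and estimates 1.87 Å; calculated: 1.84 Å.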